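Two bonds have to be made in `CC(=O)O/[CH:3]=[CH:6]/[CH:9]=[CH2:7].c1ccc([CH:2]=[S:1])cc1>>CC(=O)O[C@@H:3]1[CH:6]=[CH:9][CH2:7][C@H:2](c2ccccc2)[S:1]1`: C7-C2 and C3-S1. As drawn, from left to right, this step is a hetero-Diels-Alder reaction of a diene with a thiocarbonyl compound. The diene `[CH2:7]=[CH:9]/[CH:6]=[CH:3]/OC(C)=O` is a chain of four carbons, C3, C6, C9 and C7, with double bonds between C3 and C6 and between C9 and C7 and a single bond between C6 and C9. C7 is a methylene end. C3, the opposite end, bears one hydrogen and the oxygen of an acetoxy group, and the double bond between C3 and C6 is drawn trans. C6 and C9 carry one hydrogen each. The thiocarbonyl compound `[S:1]=[CH:2]c1ccccc1` is thiobenzaldehyde: C2 carries a phenyl group and one hydrogen and is doubly bonded to S1, which bears nothing else. C2-S1, C6-C3 and C7-C9 each drop to a single bond, and C9-C6 rises to a double bond. The product `CC(=O)O[C@@H:3]1[CH:6]=[CH:9][CH2:7][C@H:2](c2ccccc2)[S:1]1` has a new six-membered ring that holds one sulfur and five carbons: C3 now bears S1, the acetoxy oxygen and one hydrogen, C2 bears S1, the phenyl group and one hydrogen, and C7 is a ring methylene. C3 and C2 are stereocentres in it. The geometries come from B3LYP-D3(BJ)/def2-SVP; the barriers, electronic energies in the gas phase, count from the separated molecules. +5.5 kcal/mol: by so much this step's barrier moves from B3LYP-D3(BJ)/def2-SVP, 3.6 kcal/mol, to ωB97M-V/def2-TZVP, 9.1 kcal/mol. Of its class 148 steps are computed alike: for them that move has a median of +6.1 kcal/mol, and eight of ten lie between +3.9 kcal/mol and +7.2 kcal/mol: this step lies inside that span. On a next step computed alike the B3LYP-D3(BJ)/def2-SVP barrier and the class's median together estimate the barrier that ωB97M-V/def2-TZVP would give, allowance 2.2 kcal/mol: in eight of ten cases or more a counted step stayed within the allowance. By themselves this step's two barriers differ by 5.5 kcal/mol; the class's median added gives a sum of 9.7 kcal/mol, 0.6 kcal/mol away: within the allowance. This step belongs to the 148 steps counted.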